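`CNS(=O)(c1cc(-c2noc(=O)[nH]2)c(NCc2ccco2)c[c:7]1[Br:1])=[O:2].[Cu:4]<-1(<-[NH:8](CC[NH:5]1C)C)[N:3]1CCCC1=[O:6]`

A: The organic partner is an aryl bromide: Br1 sits on ring carbon C7, and the neighbouring ring carbon carries an N-methylsulfonamide group with the oxygen O2. The same benzene ring also holds an oxadiazolone ring and a furylmethylamino group. Where is this partner bound?

B: Here is the step: `CNS(=O)(c1cc(-c2noc(=O)[nH]2)c(NCc2ccco2)c[c:7]1[Br:1])=[O:2].[Cu:4]<-1(<-[NH:8](CC[NH:5]1C)C)[N:3]1CCCC1=[O:6]>>[Cu:4]<-1(<-[NH:5](C)CC[NH:8]1C)([N:3]1CCCC1=[O:6])([Br:1])[c:7]1cc(NCc2occc2)c(cc1S(=O)(NC)=[O:2])-c1noc([nH]1)=O`. At the start the aryl halide lies beside the complex and is not bound to Cu4, so the barrier holds its whole approach. The origin of both geometries and energies is the neural network potential OrbMol v2. At the start the two drawn molecules lie together as one complex.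

A: Cu4 is bonded to N3 of a lactam ring, whose carbonyl carries O6. What else sits on the metal?

B: The ligands of Cu4 at the start include dimethylethylenediamine and a deprotonated pyrrolidinone. All three points were calculated as singlets.

A: What kind of step is this, and which bonds change?

B: The step is an oxidative addition of an aryl halide to a neutral copper complex. As drawn, Cu4-C7 and Cu4-Br1 form while C7-Br1 breaks.

A: What did the forecast say?

B: The forecaster saw the structures, the type of step, the method and a remark on the start, and no number. The forecaster judged the copper centre Cu4 electron-rich, with the anionic amide nitrogen N3 as the strongest push among its donors, though it reasoned that charge passing toward the carbonyl oxygen O6 made that donor a moderate one. It judged the arene strongly activated, as the sulfonyl group beside C7 lowered the carbon-bromine antibonding level, the oxadiazolone ring withdrew further, and the amino group gave back only part of this. It expected a saddle point in which Cu4 attacked C7 while Br1 slid toward the metal, with weak electrostatic help from O2, H5 and H8. It reasoned, however, that the starting minimum already enjoyed hydrogen bonds and dispersion contact between the partners, and that partly giving these up raised the barrier. The forecaster expected an uphill step toward a crowded product with a high-energy metal centre. It judged that the strong new metal-aryl and metal-bromide bonds, together with the withdrawing aryl group, limited that cost. It placed the saddle point fairly late, with Cu4-C7 nearly formed and C7-Br1 stretched.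

A: What did the calculation find?

B: OrbMol v2 aims to copy ωB97M-V/def2-TZVPD, and a small network taught at that level on similar steps corrected its electronic energies. Zero-point energy is left out of the electronic energies. Energies are gas-phase electronic energy, counted from the first minimum. The step crosses a 12.6 kcal/mol barrier. Only one starting conformer and arrangement of the partners was followed. The step ends 3.3 kcal/mol above its start. The profile also holds an activation barrier of 9.3 kcal/mol for the way back.

A: And the verdicts on those energies?

B: On the barrier the forecaster offered 24.0 kcal/mol, which is 11.4 kcal/mol too high. On end minus start the forecaster offered 9.0 kcal/mol, which is 5.7 kcal/mol too high.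

A: How do the distances at the moving atoms read?

B: C7-Br1 is 2.16 Å at the saddle point, against 1.89 Å before the step and 2.95 Å after the step. On C7-Br1 in the transition structure the forecaster gave 2.18 Å, which is 0.02 Å too long. At the transition state Cu4-C7 is 2.06 Å, after the step 1.89 Å. The guess for Cu4-C7 at the saddle, 1.97 Å, lay 0.09 Å too short. At the saddle point Cu4-Br1 is 2.44 Å, after the step 2.36 Å.

A: What happens to the angles and the lactam nitrogen on the metal?

B: The angle C7-Cu4-Br1 moves from 57° in the transition state to 87° after the step. At the transition state the angle N3-Cu4-C7 is 96°, after the step 84°. Cu4-N3 is 1.96 Å in the transition structure and 1.91 Å after the step.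

A: What of the contacts from the amine hydrogens H5 and H8 to the oxygens O2 and O6?

B: H5···O2 stands at 3.0 Å at the transition state, against 2.1 Å before the step and 3.5 Å after the step. H8···O6 is 2.0 Å before the step, 1.9 Å at the saddle point and 1.9 Å after the step. The remaining steps of the cycle were not calculated. One nitrogen of the chelating ligand is held only loosely by copper once this step has ended.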